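Look with me at which groups stand on and next to the reacting atoms, here in the reaction as drawn: `CC(=O)O[C:8]([CH:4]=[CH2:5])=[CH2:9].N#C[C:3]#[C:7]C#N>>CC(=O)O[C:8]1=[CH:4][CH2:5][C:3](C#N)=[C:7](C#N)[CH2:9]1`. As drawn, from left to right, this step is a Diels-Alder reaction with an alkyne as the dienophile. What does the diene carry? It is a chain of four carbons with two double bonds, C4-C5 and C8-C9, joined through the single bond C4-C8. An acetoxy group is attached through its oxygen to C8, an inner carbon of the chain. Its neighbour C4 bears one hydrogen and no group at all. The two ends, C5 and C9, are methylene ends with two hydrogens each. And the alkyne? You have a triple bond between C3 and C7, and each of these two carbons bears a cyano group and no hydrogen. Which bonds have to change? Two bonds form: C5-C3 joins one methylene end to the alkyne, and C9-C7 joins the other. Inside the diene, C5-C4 drops to a single bond, C8-C9 drops to a single bond, and C4-C8 rises to a double bond. C3-C7 goes from a triple bond to a double bond. What about the bonds within the acetoxy group and the cyano groups? They stay as drawn. What is new in the product? You now have a six-membered ring of carbon atoms, with the acetoxy group on C8 and the two cyano groups on the neighbouring ring atoms C3 and C7, and each of the two methylene groups lies between the two ring double bonds. The geometries come from B3LYP-D3(BJ)/def2-SVP; the barriers, electronic energies in the gas phase, count from the separated molecules. Between B3LYP-D3(BJ)/def2-SVP and ωB97M-V/def2-TZVP this step's barrier moves by +3.3 kcal/mol: from 11.0 kcal/mol to 14.3 kcal/mol. The class's own record, 78 steps computed alike: a median move of +5.5 kcal/mol, eight of ten from +3.9 kcal/mol to +7.8 kcal/mol: this step lies under the lower end of that span. Add the class's median to a barrier at B3LYP-D3(BJ)/def2-SVP: in eight of ten or more of these steps the sum lay within 2.3 kcal/mol of the barrier at ωB97M-V/def2-TZVP; on a next step of the class allow for as much. For this step the sum is 16.5 kcal/mol and the barrier at ωB97M-V/def2-TZVP 14.3 kcal/mol: 2.2 kcal/mol apart, within the allowance.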